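Which bonds change in the step `COC(OC)[C@@H:6]([C:2](C)=[O:4])[SiH:9](C)C>>COC(OC)/[CH:6]=[C:2](/C)[O:4][SiH:9](C)C`, and what barrier does the calculation give for it by each of two methods? The step drawn here, read from left to right, is a 1,3-shift of a silyl group from carbon to oxygen.

Si9-O4 has to form and Si9-C6 has to break. Alongside them, C6-C2 rises to a double bond and C2-O4 drops to a single bond. The reacting atoms are four: Si9, C6, C2 and O4. C6, C2 and O4 make up a chain of three atoms with C2 in the middle, and Si9 starts on one end of that chain and finishes on the other.

The reactant is a ketone, with C2 as its carbonyl carbon and O4 as its carbonyl oxygen. C2 also bears a methyl group and is bonded to C6. O4 is bonded to C2 alone. C6 is a stereocentre as drawn, with four different substituents: one hydrogen, C2, Si9 and a dimethoxymethyl group, which is a carbon bearing two methoxy groups and one hydrogen. Si9 is the silicon of a dimethylsilyl group: it bears two methyl groups, one hydrogen and C6. Neither the methyl group on C2 nor the dimethoxymethyl group on C6 has a bond among those that change, and the same goes for the substituents that Si9 keeps. Neither molecule contains a ring.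

The product is a silyl enol ether. New in it are the Si9-O4 bond, which makes O4 the bridge between C2 and Si9, and the double bond C6-C2. C6 now bears its hydrogen and the dimethoxymethyl group, C2 bears its methyl group and O4, and the stereocentre at C6 is gone.

Counted from the reactant at its lowest located minimum: electronic energies, gas phase, geometries from B3LYP-D3(BJ)/def2-SVP throughout. From M06-2X/def2-TZVP to ωB97M-V/def2-TZVP this step's barrier goes from 32.6 kcal/mol to 31.6 kcal/mol: by -1.0 kcal/mol. Eight of ten of the 83 steps of its class computed alike show a move between -0.9 kcal/mol and -0.4 kcal/mol, with a median of -0.6 kcal/mol: this step lies under the lower end of that span. A next step of this class computed alike: its barrier at M06-2X/def2-TZVP plus the class's median, give or take 0.3 kcal/mol, is what to expect at ωB97M-V/def2-TZVP: it held in eight of ten or more of these steps. For this step the sum is 32.0 kcal/mol and the barrier at ωB97M-V/def2-TZVP 31.6 kcal/mol: 0.4 kcal/mol apart, outside the allowance; without the median added the miss is 1.0 kcal/mol; this step is itself among the 83 steps counted.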